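Bonds to make and to break, read off `C[C:4](=O)[O:2][C:3](C(N)=O)=[CH2:9]>>C[C:4](=O)[CH2:9][C:3](C(N)=O)=[O:2]`: C9-C4 forms and C4-O2 breaks. The steps of one class all share one pattern of changing bonds between the same elements; in this step a carbon-carbon bond forms, a carbon-oxygen bond breaks, a carbon-oxygen single bond becomes a double bond and a carbon-carbon double bond becomes a single bond; the members are steps that start from one molecule, taken from a public data set and computed anew. The class takes in which changing bonds share an atom and leaves out all else in a structure; in size the members go up to 10 non-hydrogen atoms.

Now the reactant, atom by atom, for my own later reference. It's an acrylamide with an acetoxy group on its inner alkene carbon, C3. C3 carries three partners: the terminal methylene carbon C9 through a double bond, the primary amide carbon through a single bond, and the ester oxygen O2. O2 links C3 to C4, the acetyl carbonyl carbon, and C4 also bears a methyl group and its own carbonyl oxygen. Read as a chain, the reacting atoms run C9, C3, O2, C4, and the new bond joins the two ends of that chain. At the saddle point these four reacting atoms form a ring of four atoms. C3-O2 rises to a double bond and C9-C3 drops to a single bond. New in the product: a ketone at C3, with O2 as its oxygen and the amide carbon beside it, and a methylene C9 sitting between the two carbonyl carbons C3 and C4.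

Geometries from B3LYP-D3(BJ)/def2-SVP; on them electronic energies in the gas phase, barriers from the minimum at the reactant end of the path. This step's barrier is 48.5 kcal/mol at M06-2X/def2-TZVP and 45.7 kcal/mol at ωB97M-V/def2-TZVP: it moves by -2.8 kcal/mol. Among the 82 steps of its class computed alike the median move is -3.0 kcal/mol; between -3.8 kcal/mol and -1.1 kcal/mol lie eight of ten: this step lies inside that span. The barrier at ωB97M-V/def2-TZVP of a next step computed alike is estimated by its barrier at M06-2X/def2-TZVP with the class's median added, give or take 1.9 kcal/mol: the sum lay that near in eight of ten or more of the steps counted. Taken as it is, this step's barrier at M06-2X/def2-TZVP misses the one at ωB97M-V/def2-TZVP by 2.8 kcal/mol; the sum with the median, 45.5 kcal/mol, is 0.2 kcal/mol off, within the allowance. This step belongs to the 82 steps counted.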